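The bonds to be made and broken are read off this drawing: `CC(C)=C[C@H](C1=CC(=O)[C@@H]2O[C@@H]2C1=O)[OH:7].CN(C)c1cc[n+:5]([C:6](C)=O)cc1.CC(C)C(=O)[O-:8]>>CC(C)=C[C@H](C1=CC(=O)[C@@H]2O[C@@H]2C1=O)[O:7][C:6](C)=O.CC(C)C(=O)[OH:8].CN(C)c1cc[n:5]cc1`. O7-C6 and H7-O8 form; C6-N5 and O7-H7 break.

In kind, the step is an acyl transfer from an acyl pyridinium ion to an alcohol, with a carboxylate taking the proton.

What sits on the reacting atoms? O7 is the hydroxyl oxygen of the substrate. Its carbon bears a carbon-carbon double bond whose other carbon carries two methyl groups, and it also bears a six-membered ring with two ketone groups and an epoxide. C6 is the carbonyl carbon of the acetyl group, bonded to N5, the ring nitrogen with the formal positive charge. The dimethylamino group stands para to N5. O8 is an oxygen of the isobutyrate, which carries the formal negative charge.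

What differs between the two sides of the drawing? In the reactants, C6 is bonded to N5 and H7 to O7. In the products, C6 is bonded to O7 in the ester, and H7 to O8 in the acid. All three products are neutral.

What are the distances around C6 in the transition structure? The computed structure shows O7-C6 of length 2.03 Å at the saddle and a C6-N5 distance of 1.53 Å in the transition structure. For comparison, the structures on either side have C6-N5 at 1.47 Å at the reactant end of the path and an O7-C6 distance of 1.37 Å in the path's last minimum.

Where does H7 stand between the two oxygens? H7 sits with an O7-H7 separation of 1.25 Å at the saddle and an H7-O8 distance of 1.17 Å in the transition state. Beside these stand an O7-H7 distance of 1.00 Å at the path's reactant end and an H7-O8 distance of 0.98 Å in the path's last minimum.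

How much bonding do these distances carry? Here, GFN2-xTB provided the Wiberg bond orders. At C6 the computation gives O7-C6 with a bond order of 0.26 at the transition state and C6-N5 with a bond order of 0.83. At H7 it finds O7-H7 with a bond order of 0.34 and H7-O8 with a bond order of 0.48.

How large is the barrier, and where does the step finish? For the energies, values are gas-phase electronic energy, measured from the minimum on the reactant side; at the reactant end the molecules lie together as one complex. The neural network potential OrbMol v2 supplied the coordinates and energies. The potential mimics ωB97M-V with def2-TZVPD. A small network taught on related steps at the potential's target DFT level corrected each electronic energy. The step has a barrier of 6.4 kcal/mol. It closes with a -14.8 kcal/mol reaction energy between the path's two minima, the products lying together as one complex. Just one starting conformer and arrangement of the partners was followed. Electronic energies hold no zero-point energy, and a hydrogen moves in this step. At the end of this path the pyridine has left the carbon; a shallow tetrahedral adduct on the way is not ruled out at the reference level.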